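`C[C:8](=C\O)/[C:9]([OH:5])=[CH:2]\N`

The question: what happens in the step that forms C8-C2 and breaks C9-C8 in `C[C:8](=C\O)/[C:9]([OH:5])=[CH:2]\N>>[H]/[O+:5]=[C-:9]\[CH:2](N)/[C:8](C)=C/O`, and what do two calculations make of its barrier? What changes in this step is this: a carbon-carbon bond forms, a carbon-carbon bond breaks, a carbon-oxygen single bond becomes a double bond and a carbon-carbon double bond becomes a single bond; the class of this step holds steps that start from one molecule, taken from a public data set and computed anew, that share one pattern of such changes with it. The class takes in which changing bonds share an atom and leaves out all else in a structure; in size the members go up to 10 non-hydrogen atoms.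

The reactant is an open-chain diene. C8 carries a methyl group and a double bond to an unlabelled carbon, which bears a hydroxyl group and a hydrogen. The single bond C9-C8 joins the two alkene units. C9 carries the hydroxyl oxygen O5 and a double bond to C2, and C2 bears an amino group and a hydrogen. In the step, C8 passes from C9 to the neighbouring C2, with its methyl group and its double bond in tow. C9-C2 drops to a single bond, and C9-O5 rises to a double bond. At the saddle point C8, C9 and C2 form a ring of three atoms, and O5 lies outside it. In the product, C2 is a saturated carbon with four single bonds, to its amino group, its hydrogen, C8 and C9. C9 has just two neighbours, C2 and O5, and bears a formal negative charge, while O5 bears a formal positive charge.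

The geometries come from B3LYP-D3(BJ)/def2-SVP; the barriers, electronic energies in the gas phase, count from the minimum at the reactant end of the path. This step's barrier is 64.8 kcal/mol at M06-2X/def2-TZVP and 63.7 kcal/mol at ωB97M-V/def2-TZVP: it moves by -1.1 kcal/mol. Over 73 steps of the class, computed alike, that change has a median of -1.0 kcal/mol; its middle eight tenths run from -1.7 kcal/mol to 0.0 kcal/mol: this step lies inside that span. For a next step of this class computed alike, add the class's median to its barrier at M06-2X/def2-TZVP and allow 1.0 kcal/mol either way for the barrier at ωB97M-V/def2-TZVP: eight of ten or more of the counted steps lay inside. With nothing added this step's barriers at M06-2X/def2-TZVP and at ωB97M-V/def2-TZVP lie 1.1 kcal/mol apart; adding the median gives 63.8 kcal/mol and leaves 0.1 kcal/mol: within the allowance. This step is one of the 73 steps counted.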